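For the step `N[C:8](=[O:1])[C:6](N)(N)[C:2](N)=O>>N[C:8]([O:1][C:2](N)=O)=[C:6](N)N`, what barrier does each of two kinds of calculation give, how does the step stand among its class, and what allowance belongs to a next step of that class? The bond to be made is C2-O1 and the bond to be broken is C6-C2. Steps of two public data sets, computed anew, with the same pattern of forming, breaking and order-changing bonds between the same elements make up its class.

The reactant `N[C:8](=[O:1])[C:6](N)(N)[C:2](N)=O` is a three-carbon chain with a carbonyl carbon at each end. Its central atom, C6, has four single bonds: to C8, to C2 and to two amino groups. C8 bears an amino group and is double-bonded to O1, and C2 bears an amino group and a carbonyl oxygen that carries no label, so C6 holds two primary amide groups that are alike as drawn. The labels alone tell them apart: one end, C8, stays on C6, and the other, C2, leaves it.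

The reacting atoms are C2, C6, C8 and O1, and at the saddle point they form a ring of four atoms. C2 travels with its amino group and its carbonyl oxygen as one carbamoyl group, from C6 to O1, the oxygen of the neighbouring amide group. In the same step, C6-C8 rises to a double bond and C8-O1 drops to a single bond. Both sides of the arrow hold the same atoms, so the step is an isomerisation of one molecule, and all four amino groups stay on the carbons that bear them in the reactant. The product `N[C:2](=O)[O:1][C:8](N)=[C:6](N)N` is an alkene whose two carbons bear three amino groups and one oxygen between them, and that oxygen, O1, now links C8 to C2 as the ester oxygen of a carbamate.

Counted from the minimum at the reactant end of the path: electronic energies, gas phase, geometries from B3LYP-D3(BJ)/def2-SVP throughout. +0.4 kcal/mol: by so much this step's barrier moves from M06-2X/def2-TZVP, 67.4 kcal/mol, to ωB97M-V/def2-TZVP, 67.8 kcal/mol. Among the 241 steps of its class computed alike the median move is -0.4 kcal/mol; between -1.3 kcal/mol and +0.7 kcal/mol lie eight of ten: this step lies inside that span. Between M06-2X/def2-TZVP and ωB97M-V/def2-TZVP the class's median move is small, -0.4 kcal/mol: on a next step of this class computed alike it is the allowance that counts: 1.1 kcal/mol around the barrier at M06-2X/def2-TZVP with the median added, as in eight of ten or more of these steps. This step's own sum, 67.0 kcal/mol, misses its barrier at ωB97M-V/def2-TZVP by 0.8 kcal/mol: within the allowance; taken as it is, the barrier at M06-2X/def2-TZVP misses that at ωB97M-V/def2-TZVP by 0.4 kcal/mol; this step is itself among the 241 steps counted.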